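Question: for the step `C1O[C@H]2[C-:2]=[O+:6][C@@H]1[CH2:1]2>>C1O[C@H]2[C@H:2]3[O:6][C@@H]1[C@@H:1]23`, what did a forecast made from the structures alone say about the barrier, the two bonds to H1 and the look of the transition state, and what does the calculation give?

The forecaster could see the two drawn structures, the list of bonds that change, the level and the medium. It could see no energy, no length and no bond order from the calculation. The reactant `[C-:2]1=[O+:6][C@H]2CO[C@@H]1[CH2:1]2` is a bicyclic molecule in which C2 carries a formal negative charge and is drawn with a double bond to O6, which carries a formal positive charge. C1 is a ring carbon that carries H1. Between the two drawn structures C1-H1 breaks, C2-H1 forms and C2-C1 forms, so a three-membered carbon ring appears in the product `C1O[C@H]2[C@H]3O[C@@H]1[C@H]32`, and the three reacting atoms themselves make a ring of three at the saddle point.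

The forecaster reasoned that the drawn charges describe a singlet carbene at C2 that is stabilised by donation from the lone pair of O6. It thought that such a carbene should be a weak electrophile, and that this should make insertion into the bond between C1 and H1 harder than for a carbene without an oxygen neighbour. It expected the small ring inside a rigid skeleton to add a cost that would be felt at the saddle point. On the other side, the forecaster argued that the rigid frame should keep H1 and C1 close to C2, and that the gain of a fourth bond at C2 should release much energy. Weighing these, it expected a barrier of middling height. For the geometry the forecaster pictured H1 roughly between the two carbons, with the old bond expected to be stretched and the new bond expected to be somewhat the longer of the two. The forecaster judged that the energy release and the cost of the new ring would offset each other, so that the transition state should be central.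

Now the calculation, geometry before energy. In the reactant the calculation gives C1-H1 measuring 1.09 Å in the reactant as the data set optimised it. The saddle point shows lengths of 1.34 Å for C1-H1 and 1.31 Å for C2-H1 and 1.81 Å for C2-C1 at the transition state. In the product the calculation gives C2-H1 measuring 1.08 Å in the product as the data set optimised it and C2-C1 measuring 1.50 Å.

A word on the quantities that come next: the charges are IAO charges and the bond orders are of Wiberg's kind, in the IAO basis, at B3LYP-D3(BJ)/def2-SVP on the data set's geometries. At the saddle point the calculation gives C1-H1 with a bond order of 0.40 at the transition state, C2-H1 with a bond order of 0.51 and C2-C1 with a bond order of 0.58. The bond to oxygen appears there as C2-O6 with a bond order of 1.02. On how far the changing bonds have come: on average the three forming and breaking bonds stand at 58% of their change in bond order. For the hydrogen the calculation gives H1 with a charge of 0.15 e in the reactant as the data set optimised it and H1 with a charge of 0.19 e at the transition state.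

For the energies, energies are given in electronic energy with zero-point energy at ωB97X-D3/def2-TZVP in the gas phase, unless something else is named, and a barrier is counted from the reactant as the data set optimised it. Bond orders, charges and any energy named at B3LYP-D3(BJ)/def2-SVP are ours, on the geometries of the data set of Grambow, Pattanaik and Green; the energies at ωB97X-D3/def2-TZVP are that set's own; it checked that the motion of the imaginary mode fits the bonds that change, and it reports no path followed down from the saddle point. The data set lists this step in the opposite direction: the side told here as the reactant is the one that it lists as the product, and the barrier told here is counted from the data set's own energies of the saddle point and of that side. For the climb the calculation gives a barrier in electronic energy with zero-point energy at ωB97X-D3/def2-TZVP in the gas phase (above the reactant as the data set optimised it) that comes to 43.3 kcal/mol. For the balance of the two sides it gives a reaction energy of -13.7 kcal/mol in electronic energy with zero-point energy at ωB97X-D3/def2-TZVP in the gas phase (between the two sides as the data set optimised them). The back reaction has a reverse barrier of 57.0 kcal/mol in electronic energy with zero-point energy at ωB97X-D3/def2-TZVP in the gas phase (above the product as the data set optimised it).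

The verdicts follow, item by item. On the breaking bond: the blind forecast of 1.30 Å for C1-H1 at the transition state was 0.04 Å too short, which counts as a hit. On the new bond to hydrogen: the forecast of 1.40 Å for C2-H1 was 0.09 Å too long, which counts as a hit. On the position of the saddle point: the blind forecast that the transition state would be central holds: this is a central transition state. On the barrier: the blind forecast of 18.0 kcal/mol for the barrier in electronic energy with zero-point energy at ωB97X-D3/def2-TZVP in the gas phase (above the reactant as the data set optimised it) was 25.3 kcal/mol too low.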